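Which bonds change in `CC(N)([C:9](C)=[O:3])[CH2:7][OH:5]>>CC(N)([CH:9](C)[OH:3])[CH:7]=[O:5]`, and what can you tell me about the barrier of this step?

Two bonds have to be made, C9-H7 and O3-H5, and two have to be broken, C7-H7 and O5-H5. The steps classed with this one are steps that start from one molecule, taken from two public data sets and computed anew; they share one pattern of bonds with it: a carbon-hydrogen bond forms, a hydrogen-oxygen bond forms, a carbon-hydrogen bond breaks, a hydrogen-oxygen bond breaks, a carbon-oxygen single bond becomes a double bond and a carbon-oxygen double bond becomes a single bond. In the steps of one class the same bonds change and the same ones share an atom; the members have at most 10 non-hydrogen atoms.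

Now the molecule itself. The reactant is a ketone with a primary alcohol group in the same chain. C9 carries a methyl group and stands in a double bond to O3. On its other side, C9 is joined to a carbon that bears a methyl group and an amino group, and that same carbon is joined to C7. C7 is a methylene carbon, with H7 and one further hydrogen on it, and it carries the hydroxyl group made up of O5 and H5. As drawn, C9 and O3 bear no hydrogen, and O5 bears only H5. H7 is the hydrogen that C7 gives up to C9, and H5 is the one that O5 gives up to O3. C9-O3 drops to a single bond and C7-O5 rises to a double bond. At the saddle point the reacting atoms form a ring of six atoms: C7, H7, C9, O3, H5 and O5. The product is an aldehyde that also holds a secondary alcohol group: C7 now bears one hydrogen and a double bond to O5, and C9 bears the former H7, its methyl group and the hydroxyl group made up of O3 and the former H5.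

In this class one molecule passes through the saddle point; its barriers here are measured from the minimum at the reactant end of the path, at B3LYP-D3(BJ)/def2-SVP, on that level's own geometries and harmonic frequencies, the gas ideal at 1 atm, 298.15 K. From electronic to Gibbs free energy a barrier adds three changes: zero-point energy, thermal enthalpy, and entropy times minus the temperature. In free energy the barrier of this step reads 50.0 kcal/mol, in electronic energy 53.9 kcal/mol: they differ by the correction, -3.9 kcal/mol. Four in five of 76 counted steps of the class show a correction from -4.3 kcal/mol to -2.5 kcal/mol, median -3.2 kcal/mol; this step's correction lies inside that range. Taking 3.2 kcal/mol off the electronic barrier of each of these steps gave the one in free energy to within 1.1 kcal/mol in at least four cases in five: the margin to keep. Applied here the rule yields 50.7 kcal/mol, the calculation 50.0 kcal/mol; that leaves 0.7 kcal/mol, which is inside the margin.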